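Start with what sits on the reacting atoms as drawn. The first molecule, `CC(=O)[N-:9][N+:1](C)=[CH2:5]`, is a chain of three atoms: N9 carries an acetyl group and the formal negative charge, N1 carries a methyl group and the formal positive charge, and C5 is a methylene end. The second, `C/[CH:4]=[CH:2]/[N+](=O)[O-]`, is a trans alkene with a nitro group on C2 and a methyl group on C4. Both alkene carbons carry a group, and each must bond to one end of the chain. The product in every case is a five-membered ring holding two adjacent nitrogens.

The alkene can go on two ways round. In one, C5-C2 and N9-C4 form, as in `CC(=O)[N-:9][N+:1](C)=[CH2:5].C/[CH:4]=[CH:2]/[N+](=O)[O-]>>CC(=O)[N:9]1[N:1](C)[CH2:5][C@@H:2]([N+](=O)[O-])[C@@H:4]1C`, and the nitro-bearing carbon ends up at carbon, next to C5. In the other, C5-C4 and N9-C2 form, as in `CC(=O)[N-:9][N+:1](C)=[CH2:5].C/[CH:4]=[CH:2]/[N+](=O)[O-]>>CC(=O)[N:9]1[N:1](C)[CH2:5][C@@H:4](C)[C@@H:2]1[N+](=O)[O-]`, and the nitro-bearing carbon ends up at nitrogen, next to N9. Either way C5-N1 and C2-C4 each drop to a single bond. Each way round comes in an endo and an exo shape, which gives four paths.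

The forecaster mistakenly reasoned that C5 would be the nucleophilic end of the chain, with N9 a poorer donor because its charge would spread into the carbonyl group; in an azomethine imine such as this, the nucleophilic end is the terminal nitrogen, N9. It reasoned that the alkene would be electrophilic at C4, the carbon remote from the nitro group. The forecaster expected that the two paths with the nitro-bearing carbon at nitrogen would have the lowest barriers, and that the nitro group would stabilise the negative charge building up on C2 as C5-C4 formed. It thought that the endo path would lie slightly below the exo path within that pair, with the nitro oxygens attracted to the cationic N1. The forecaster expected that both paths at carbon would lie above these, and that repulsion between the nitro oxygens and the amide would put the endo path at carbon highest of all, with its exo partner just below.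

The level is ωB97M-V/def2-TZVP//B3LYP-D3(BJ)/def2-SVP in the gas phase and the energies are given in electronic energy, unless something else is named; a barrier is counted from the separated molecules. On the order of the four barriers, the blind forecast that the barriers would rise in the order the endo nitro-bearing carbon at nitrogen path, the exo nitro-bearing carbon at nitrogen path, the exo nitro-bearing carbon at carbon path and the endo nitro-bearing carbon at carbon path does not hold: in rising order of the barrier in electronic energy above the separated molecules at ωB97M-V/def2-TZVP//B3LYP-D3(BJ)/def2-SVP in the gas phase: the endo nitro-bearing carbon at carbon path, 4.7 kcal/mol; the exo nitro-bearing carbon at carbon path, 7.0 kcal/mol; the endo nitro-bearing carbon at nitrogen path, 8.9 kcal/mol, and the exo nitro-bearing carbon at nitrogen path, 9.3 kcal/mol, about the same. The four paths cover a range of 4.6 kcal/mol between the lowest and the highest value of the barrier in electronic energy above the separated molecules at ωB97M-V/def2-TZVP//B3LYP-D3(BJ)/def2-SVP in the gas phase in the series.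

Next come the saddle points themselves. The bond orders are of Wiberg's kind, in the IAO basis, at B3LYP-D3(BJ)/def2-SVP. The optimised structures open with lengths of 2.33 Å for C5-C2 and 2.10 Å for N9-C4 at the transition state of the endo nitro-bearing carbon at carbon path. C5-C2 has made 26% of its change in bond order, and N9-C4 has made 37% of its change in bond order. Its exo partner has lengths of 2.41 Å for C5-C2 and 2.10 Å for N9-C4 at the transition state of the exo nitro-bearing carbon at carbon path. C5-C2 has made 24% of its change in bond order, and N9-C4 has made 37% of its change in bond order.

Now turn the alkene round. The exo shape here has lengths of 2.09 Å for C5-C4 and 2.35 Å for N9-C2 at the transition state of the exo nitro-bearing carbon at nitrogen path. C5-C4 has made 42% of its change in bond order, and N9-C2 has made 20% of its change in bond order. At the transition state of the exo nitro-bearing carbon at nitrogen path, C5-C4 is further along than N9-C2. The endo shape has lengths of 2.09 Å for C5-C4 and 2.39 Å for N9-C2 at the transition state of the endo nitro-bearing carbon at nitrogen path. C5-C4 has made 43% of its change in bond order, and N9-C2 has made 19% of its change in bond order. At the transition state of the endo nitro-bearing carbon at nitrogen path, C5-C4 is further along than N9-C2. Looking across the set, the transition state is early in all four paths.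

The two shapes at carbon make the same bonds, and a chemist will want them set side by side. The endo nitro-bearing carbon at carbon path is favoured over the exo nitro-bearing carbon at carbon path, of the paths computed, and the barrier in electronic energy above the separated molecules at ωB97M-V/def2-TZVP//B3LYP-D3(BJ)/def2-SVP in the gas phase of the endo nitro-bearing carbon at carbon path lies 2.3 kcal/mol below that of the exo nitro-bearing carbon at carbon path. The two endo shapes differ in which carbon meets which end of the chain. Here the barrier in electronic energy above the separated molecules at ωB97M-V/def2-TZVP//B3LYP-D3(BJ)/def2-SVP in the gas phase of the endo nitro-bearing carbon at carbon path lies 4.2 kcal/mol below that of the endo nitro-bearing carbon at nitrogen path.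

The products come in two kinds, with the nitro-bearing carbon at carbon or at nitrogen. In rising order of the reaction energy in electronic energy between the separate, relaxed molecules of the two sides at ωB97M-V/def2-TZVP//B3LYP-D3(BJ)/def2-SVP in the gas phase: the endo nitro-bearing carbon at carbon path, -48.9 kcal/mol, and the exo nitro-bearing carbon at carbon path, -48.9 kcal/mol, about the same; the endo nitro-bearing carbon at nitrogen path, -47.7 kcal/mol, and the exo nitro-bearing carbon at nitrogen path, -47.7 kcal/mol, about the same.

Does the reaction energy go along with the barrier here?

Among the four paths, in every pair that differs in both, the lower barrier in electronic energy above the separated molecules at ωB97M-V/def2-TZVP//B3LYP-D3(BJ)/def2-SVP in the gas phase goes with the lower reaction energy between the separate, relaxed molecules of the two sides; in one further pair the barrier differs though the reaction energy does not.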